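A: Start from the drawing, `FC(F)[C:1]([S:5][CH2:3][CH:2]=[CH2:8])=[CH2:7]`. S5 links two groups: an allyl chain, C3 then C2 then the terminal methylene C8, and a vinyl carbon C1. C1 also carries the difluoromethyl group and is doubly bonded to the methylene C7.

B: So two alkene ends, C7 and C8, with sulfur in the tether between them. What do you propose?

A: A rearrangement to `FC(F)[C:1](=[S:5])[CH2:7][CH2:8][CH:2]=[CH2:3]`. C7-C8 forms and S5-C3 breaks. C1-S5 rises to a double bond, and so does C3-C2. C7-C1 drops to a single bond, and so does C2-C8.

B: Every reacting atom takes part in two of those bonds. What does the saddle point look like?

A: In the optimised transition state the reacting atoms form a ring of six atoms, in a boat shape. The geometries of the saddle point and of the minima on both sides come from B3LYP-D3(BJ)/def2-SVP; every other level is a single point on those geometries.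

B: Then the open questions are these. How high is the barrier at the geometry's own level, and what do the other levels give for this same saddle point? Fix the convention before any energy.

A: Agreed: unless something else is named, an energy here is an electronic energy at B3LYP-D3(BJ)/def2-SVP in the gas phase, and a barrier is counted from the reactant at its lowest located minimum. For this rearrangement the calculation gives a barrier in electronic energy above the reactant at its lowest located minimum at B3LYP-D3(BJ)/def2-SVP in the gas phase that comes to 21.4 kcal/mol.

B: And the two sides of the equation?

A: Between them lies a reaction energy in electronic energy between the separate, relaxed molecules of the two sides at B3LYP-D3(BJ)/def2-SVP in the gas phase that comes to -4.9 kcal/mol.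

B: Now the next level by name.

A: There the result is a barrier in electronic energy above the reactant at its lowest located minimum at M06-2X/6-311+G(d,p)//B3LYP-D3(BJ)/def2-SVP in the gas phase that comes to 25.8 kcal/mol. As for the shift, in electronic energy in the gas phase, the change from B3LYP-D3(BJ)/def2-SVP to M06-2X/6-311+G(d,p)//B3LYP-D3(BJ)/def2-SVP raises the barrier, counted from the reactant at its lowest located minimum, by 4.5 kcal/mol. Computed alongside is a reaction energy in electronic energy between the separate, relaxed molecules of the two sides at M06-2X/6-311+G(d,p)//B3LYP-D3(BJ)/def2-SVP in the gas phase that comes to -3.3 kcal/mol.

B: And the last one?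

A: The single points yield a barrier in electronic energy above the reactant at its lowest located minimum at ωB97M-V/def2-TZVP//B3LYP-D3(BJ)/def2-SVP in the gas phase that comes to 28.8 kcal/mol, with a reaction energy in electronic energy between the separate, relaxed molecules of the two sides at ωB97M-V/def2-TZVP//B3LYP-D3(BJ)/def2-SVP in the gas phase that comes to -2.8 kcal/mol.

B: How does that stand against the geometry's own level?

A: In electronic energy in the gas phase, the change from B3LYP-D3(BJ)/def2-SVP to ωB97M-V/def2-TZVP//B3LYP-D3(BJ)/def2-SVP raises the barrier, counted from the reactant at its lowest located minimum, by 7.4 kcal/mol.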